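`C[C@@H]1[C@@H](C=O)[C@@H:7]2[N:5]=[N:6][C@H:2]1[CH:8]=[N:4]2>>C[C@@H]1[C@@H](C=O)[CH:7]=[N:4][CH:8]=[CH:2]1.[N:6]#[N:5]`

`C[C@H]1[C@H]([N+](=O)[O-])[C@H:7]2[N:5]=[N:6][C@@H:2]1[CH:8]=[N:4]2>>C[C@H]1[C@H]([N+](=O)[O-])[CH:7]=[N:4][CH:8]=[CH:2]1.[N:6]#[N:5]`

The two reactions shown share their class: either one, taken from left to right as drawn, is a retro-Diels-Alder loss of dinitrogen from the bridged adduct of an azine and an alkene or allene.

Same in both members: the left-hand side is one bridged bicycle, and the right-hand side is two molecules, a six-membered ring holding one nitrogen, plus dinitrogen. In the bicycle, C7 and C2 are the bridgeheads, and three two-atom bridges span them: N5 and N6, with N5 on C7 and N6 on C2; N4 and C8, with N4 on C7 and C8 on C2; and two saturated ring carbons.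

Bond changes, told once for both members: C2-N6 breaks and N5-C7 breaks, and these are the two bonds gone from the right-hand side. N5 and N6 make up the dinitrogen, with N6-N5 drawn as a triple bond. In the ring, C2-C8 rises to a double bond, C7-N4 rises to a double bond, and N4-C8 drops to a single bond.

The changed group: the formyl member has a formyl group where the nitro member has a nitro group. On the left-hand side, this group sits on the saturated bridge carbon bonded to C7, which puts it next to an atom whose bonds change. On the right-hand side, it sits on that same ring carbon, still next to C7, which is now double-bonded to N4.

The reaction energies compared come from the single level B3LYP-D3(BJ)/def2-SVP, for the gas phase; reactants and products keep the structures optimised at B3LYP-D3(BJ)/def2-SVP, where their harmonic frequencies are computed as well; a difference of 1.0 kcal/mol or less is too close to call; above that, the lower reaction energy is the more negative or less positive one; for both members the reaction energy is taken between the separate, relaxed molecules of the two sides, right-hand side less left-hand side; the conditions behind a free energy are an ideal gas at 1 atm for each molecule, and 298.15 K; one molecule ends as two in both reactions: translation and rotation are gained at the cost of vibration, a gain of entropy that the free energy counts and the electronic energy does not.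

For the reaction energy in electronic energy the calculation returns -29.3 kcal/mol for the formyl member and -31.5 kcal/mol for the nitro member: a difference of 2.2 kcal/mol, and the nitro member lies lower.

The formyl member has a reaction energy of -44.9 kcal/mol in free energy, the nitro member one of -46.7 kcal/mol; the difference comes to 1.8 kcal/mol, and the lower value belongs to the nitro member.

Subtracting the formyl member's reaction energy from the nitro member's gives the energy of a formal exchange: the nitro member's reaction forwards, the formyl member's backwards.

Between electronic energy and free energy the shifts in reaction energy are -15.6 kcal/mol for the formyl member, -15.2 kcal/mol for the nitro member; the difference between the two changes by 0.4 kcal/mol, from -2.2 kcal/mol to -1.8 kcal/mol.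

For 416 counted pairs from 385 reactions of the class, by size, reaction energies shift by 15.3 kcal/mol in the median and differences change by 0.2 kcal/mol; eight in ten differences change by no more than 0.4 kcal/mol; a lower member is named in electronic energy in 191 pairs; in free energy that member stays lower in 174, gives way in none, and the call is too close in 17; this pair is one of the pairs counted for the class.

Looking ahead to the next pair of this class, estimate the difference in free energy by the one in electronic energy; eight times out of ten the two lie within 0.4 kcal/mol; the ranking is kept in 174 of 191 ranked pairs; one reaction energy alone shifts by 15.3 kcal/mol in the median, at least double the 0.2 kcal/mol of a difference; the 0.4 kcal/mol reflects how the differences scatter, not how accurate the harmonic treatment is.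

Carried over unchanged, this pair's difference would be off by 0.4 kcal/mol, within the 0.4 kcal/mol allowed; and the nitro member keeps the lower reaction energy from electronic energy to free energy.

How often such an estimate holds was counted on some computed cases of the class; for further cases it may hold less often.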